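`C/[CH:1]=[C:8](/C)[N:9]=[C:3]=N`

One bond has to be made in this step: C1-C3 forms, joining the alkene carbon C1 to the central carbon C3 of the chain that runs from N9 to the terminal nitrogen. The open-chain reactant `C/[CH:1]=[C:8](/C)[N:9]=[C:3]=N` carries C1 doubly bonded to C8, C8 singly bonded to N9, and N9 doubly bonded to C3. In the product `[H]/N=[C:3]1\[N:9]=[C:8](C)[CH:1]1C` the pattern has moved along by one position. C8-C1 drops to a single bond, C8-N9 rises to a double bond, and N9-C3 drops to a single bond. The terminal nitrogen keeps its double bond to C3 and stays outside the ring, and both methyl groups remain where they were, one on C1 and one on C8. As drawn, nothing is broken outright.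

At the saddle point the reacting atoms C1, C8, N9 and C3 form a ring of four atoms. The stationary points were optimised at B3LYP-D3(BJ)/def2-SVP, and every other treatment discussed below is a single point on those structures. Two questions are open. How high is the barrier to this closure, and by how much does that number differ among the available levels? On conventions, energies are given in electronic energy at B3LYP-D3(BJ)/def2-SVP in the gas phase, unless something else is named, and a barrier is counted from the minimum at the reactant end of the path.

For the closure itself the optimisation level yields a 46.9 kcal/mol barrier in electronic energy above the minimum at the reactant end of the path at B3LYP-D3(BJ)/def2-SVP in the gas phase, and the ring product comes with a 9.4 kcal/mol reaction energy in electronic energy between the minima at the two ends of the path at B3LYP-D3(BJ)/def2-SVP in the gas phase.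

The nearest relative by name is the same treatment with its D3(BJ) term left out. The single points there return a 47.1 kcal/mol barrier in electronic energy above the minimum at the reactant end of the path at B3LYP/def2-SVP//B3LYP-D3(BJ)/def2-SVP in the gas phase. Against the geometry's own level, in electronic energy in the gas phase, the change from B3LYP-D3(BJ)/def2-SVP to B3LYP/def2-SVP//B3LYP-D3(BJ)/def2-SVP moves the barrier, counted from the minimum at the reactant end of the path, by 0.3 kcal/mol, which counts as about the same.

The two remaining levels share a basis set. One of them assigns the step a 45.1 kcal/mol barrier in electronic energy above the minimum at the reactant end of the path at M06-2X/def2-TZVP//B3LYP-D3(BJ)/def2-SVP in the gas phase, accompanied by a 6.2 kcal/mol reaction energy in electronic energy between the minima at the two ends of the path at M06-2X/def2-TZVP//B3LYP-D3(BJ)/def2-SVP in the gas phase. In electronic energy in the gas phase, the change from B3LYP-D3(BJ)/def2-SVP to M06-2X/def2-TZVP//B3LYP-D3(BJ)/def2-SVP lowers the barrier, counted from the minimum at the reactant end of the path, by 1.8 kcal/mol.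

The other places the saddle point at a 42.4 kcal/mol barrier in electronic energy above the minimum at the reactant end of the path at ωB97M-V/def2-TZVP//B3LYP-D3(BJ)/def2-SVP in the gas phase. Its value for the product side is a 2.2 kcal/mol reaction energy in electronic energy between the minima at the two ends of the path at ωB97M-V/def2-TZVP//B3LYP-D3(BJ)/def2-SVP in the gas phase. For this one saddle point, in electronic energy in the gas phase, the change from B3LYP-D3(BJ)/def2-SVP to ωB97M-V/def2-TZVP//B3LYP-D3(BJ)/def2-SVP lowers the barrier, counted from the minimum at the reactant end of the path, by 4.4 kcal/mol.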